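How high is the barrier of this step, when I keep seeing several different numbers for one saddle point?

Begin with the groups on the reacting atoms of `CCOC(=O)[C:8]#[N+:6][O-:3].C[C:9]#[CH:2]>>CCOC(=O)[c:8]1[n:6][o:3][cH:2][c:9]1C`. C8 bears the ester group and is bonded to N6, which is bonded to O3. C9 bears the methyl group, and C2 bears a hydrogen. Two new bonds close the ring: C8-C9 forms and O3-C2 forms. The product ring holds five atoms.

The step drawn here, read from left to right, is a 1,3-dipolar cycloaddition of a nitrile oxide to an alkyne.

From these structures alone, one would expect the ester group to pull electron density out of the dipole and keep the barrier from being high. The forecaster reasoned that joining C8 to the substituted C9 would give a somewhat worse orbital match. The forecaster reasoned that two weak pi bonds would become two sigma bonds and that the step should lie downhill.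

Now your question needs a convention. Here it is: unless something else is named, an energy here is an electronic energy at ωB97M-V/def2-TZVP on geometries from B3LYP-D3(BJ)/def2-SVP in the gas phase and a barrier is counted from the separated molecules. On that footing the calculation gives a barrier of 15.4 kcal/mol at ωB97M-V/def2-TZVP//B3LYP-D3(BJ)/def2-SVP in the gas phase, in electronic energy, above the separated molecules. The blind forecast of 14.0 kcal/mol for the barrier in electronic energy above the separated molecules at ωB97M-V/def2-TZVP//B3LYP-D3(BJ)/def2-SVP in the gas phase turned out 1.4 kcal/mol too low, which counts as a hit.

Those separated molecules are one possible zero. The two partners also form a complex at the reactant end of the path, and that minimum is a second zero. Starting there, the saddle point stands at a barrier of 18.9 kcal/mol at ωB97M-V/def2-TZVP//B3LYP-D3(BJ)/def2-SVP in the gas phase, in electronic energy, above the complex of the two partners.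

The distance between the two zeros can also be read with the method that produced the geometries. Counted from the complex of the two partners the barrier in electronic energy at B3LYP-D3(BJ)/def2-SVP in the gas phase is 5.5 kcal/mol higher than counted from the separated molecules. One caution: in a basis of this size each partner borrows the other's basis functions once the two are close, which lowers the complex and the transition state by a few kcal/mol against the separated molecules (basis-set superposition).

Next, hold the structures fixed and change the method. One set of structures, the saddle point and the minima on both sides as optimised at B3LYP-D3(BJ)/def2-SVP, gives a barrier in electronic energy above the separated molecules in the gas phase of 10.8 kcal/mol at B3LYP-D3(BJ)/def2-SVP, 13.8 kcal/mol at M06-2X/6-31G(d), 18.1 kcal/mol at M06-2X/def2-TZVP, 14.9 kcal/mol at ωB97X-D/def2-SVP and 15.4 kcal/mol at ωB97M-V/def2-TZVP.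

Each of these values can also be read as a shift. On this reading, with B3LYP-D3(BJ)/def2-SVP as the reference, M06-2X/6-31G(d)//B3LYP-D3(BJ)/def2-SVP gives a barrier, counted from the separated molecules, that is 3.0 kcal/mol higher, in electronic energy in the gas phase. Likewise, with B3LYP-D3(BJ)/def2-SVP as the reference, ωB97X-D/def2-SVP//B3LYP-D3(BJ)/def2-SVP gives a barrier, counted from the separated molecules, that is 4.1 kcal/mol higher, in electronic energy in the gas phase. In the same way, with B3LYP-D3(BJ)/def2-SVP as the reference, M06-2X/def2-TZVP//B3LYP-D3(BJ)/def2-SVP gives a barrier, counted from the separated molecules, that is 7.3 kcal/mol higher, in electronic energy in the gas phase.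

The last variation surrounds the molecules with a continuum, and there are two solvents with two models each. Going from the gas phase to a conductor-like polarizable continuum model of toluene at B3LYP-D3(BJ)/def2-SVP, in electronic energy, raises the barrier, counted from the separated molecules, by 1.4 kcal/mol, while going from the gas phase to the SMD (solvation model based on density) continuum model of toluene at B3LYP-D3(BJ)/def2-SVP, in electronic energy, raises the barrier, counted from the separated molecules, by 2.2 kcal/mol. For the other solvent, going from the gas phase to a conductor-like polarizable continuum model of acetonitrile at B3LYP-D3(BJ)/def2-SVP, in electronic energy, raises the barrier, counted from the separated molecules, by 2.6 kcal/mol, while going from the gas phase to the SMD (solvation model based on density) continuum model of acetonitrile at B3LYP-D3(BJ)/def2-SVP, in electronic energy, raises the barrier, counted from the separated molecules, by 2.9 kcal/mol.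

That leaves the place where the step leads. The step ends with a reaction energy of -86.0 kcal/mol at ωB97M-V/def2-TZVP//B3LYP-D3(BJ)/def2-SVP in the gas phase, in electronic energy, between the separate, relaxed molecules of the two sides. The blind forecast of -70.0 kcal/mol for the reaction energy in electronic energy between the separate, relaxed molecules of the two sides at ωB97M-V/def2-TZVP//B3LYP-D3(BJ)/def2-SVP in the gas phase turned out 16.0 kcal/mol too high. The path spans a reaction energy of -82.4 kcal/mol at ωB97M-V/def2-TZVP//B3LYP-D3(BJ)/def2-SVP in the gas phase, in electronic energy, between the minima at the two ends of the path. The geometry's own method gives a reaction energy of -76.8 kcal/mol at B3LYP-D3(BJ)/def2-SVP in the gas phase, in electronic energy, between the minima at the two ends of the path.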